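Start with the groups around the ring of `[O:2]=[C:5]1[CH:1]=[C:7](c2ccccc2C2OCCO2)[O:3][C:6]1=[O:8]`. It is a five-membered ring of one oxygen and four carbons, and two carbonyl groups stand on neighbouring ring carbons. C5 carries O2 and C6 carries O8, with C5 and C6 directly bonded. C6 is also bonded to the ring oxygen O3, so C6, O8 and O3 make up the ester group of the ring, while C5 is a ketone carbon held between C6 and C1. C1 bears the one hydrogen on the ring and is joined by the ring double bond to C7. C7 closes the ring back to O3 and carries a benzene ring. Right beside that attachment point, on the ortho carbon of the benzene ring, stands a dioxolane ring, bonded through its acetal carbon.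

The step runs as `c1ccc([C:7]2=[CH:1][C:5](=[O:2])[C:6](=[O:8])[O:3]2)c(C2OCCO2)c1>>c1ccc([C:7]([CH:1]=[C:5]=[O:2])=[O:3])c(C2OCCO2)c1.[C-:6]#[O+:8]`. The benzene and dioxolane rings keep all their bonds. Both breaking bonds meet at C6: O3-C6 breaks and C6-C5 breaks, so C6 leaves with O8 as carbon monoxide. C6-O8 rises to a triple bond. O3 is left bonded to C7 alone, and O3-C7 rises to a double bond. C7 is now a ketone carbon carrying the benzene ring. C1-C7 drops to a single bond, and C5-C1 rises to a double bond. C5 now has C1 on one side and O2 on the other, each by a double bond, the arrangement of a ketene. Every change other than the two breaking bonds runs between atoms already joined. What remains is the open chain `[O:2]=[C:5]=[CH:1][C:7](=[O:3])c1ccccc1C1OCCO1`, with the benzene ring, the ketone carbon C7, then C1 and the ketene end at C5, beside a free molecule of carbon monoxide, `[C-]#[O+]`.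

No structure was relaxed in a solvent: each number there rests on single points at the gas-phase geometries and is set against the gas phase; energies are electronic, at B3LYP-D3(BJ)/def2-SVP, the barrier counted from the minimum at the reactant end of the path; 0.5 kcal/mol or less counts as about the same. The calculation gives this step a barrier of 26.7 kcal/mol in the gas phase. For acetonitrile, the conductor-like model raises the barrier by 2.9 kcal/mol; SMD raises it by 4.3 kcal/mol. For toluene, the conductor-like model raises the barrier by 1.6 kcal/mol; SMD raises it by 2.9 kcal/mol. Of the two solvents in the conductor-like model, acetonitrile gives the higher barrier, by 1.3 kcal/mol. Charges are IAO charges. The labelled atoms are the ring atoms O3, C1, C5, C6 and C7 and the carbonyl oxygens O2 and O8: O3-C6 and C6-C5 break, O3-C7 and C5-C1 rise to double bonds, C6-O8 rises to a triple bond, C1-C7 drops to a single bond, and O2-C5 is drawn double on both sides. At the transition state the labelled atoms bear about as much charge, signs aside, as at the reactant end of the path. Of every 100 steps computed alike whose labelled atoms bear about as much charge, signs aside, at the transition state, acetonitrile in the conductor-like model lowers the barrier in 46, leaves it about the same in 36 and raises it in 18: this step is one of the 18 with the higher barrier; in SMD acetonitrile raises this step's barrier.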